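`C[N:4]([CH2:7][CH:6]=[CH2:3])[C:5](c1ccccn1)=[CH2:1]`

Six atoms make up the ring in which the bonds change at the saddle point, and that ring is a chair: C1, C5, N4, C7, C6 and C3. The step as drawn is `C[N:4]([CH2:7][CH:6]=[CH2:3])[C:5](c1ccccn1)=[CH2:1]>>C/[N:4]=[C:5](/c1ccccn1)[CH2:1][CH2:3][CH:6]=[CH2:7]`. Start with the reactant. N4 carries three groups: a methyl group, the allyl carbon C7 and the carbon C5. C5 carries a pyridine ring, joined through the carbon next to the ring nitrogen, and it is double-bonded to the methylene end C1. This makes the reactant an enamine with an allyl group on its nitrogen. From C7 the allyl group runs to C6, which is double-bonded to the terminal methylene C3. Read along the chain C1, C5, N4, C7, C6, C3, and there is one double bond at each end, with N4 in the middle. C1 and C3 are the two ends of that chain, and in the reactant they have no bond to each other. One molecule goes in and one comes out, with the same atoms. C1-C3 forms and N4-C7 breaks in the same step. Both double bonds move as well. C5-N4 rises to a double bond, and C1-C5 drops to a single bond. On the allyl side, C7-C6 rises to a double bond, and C6-C3 drops to a single bond. The product is an imine: N4 keeps its methyl group, and C5 keeps its pyridine ring. The former allyl carbons now hang from C1 as an open chain that ends in a terminal double bond between C6 and C7. How high is the saddle point between these two structures? No structure was relaxed in a solvent: each number there rests on single points at the gas-phase geometries and is set against the gas phase; energies are electronic, at B3LYP-D3(BJ)/def2-SVP, the barrier counted from the minimum at the reactant end of the path; 0.5 kcal/mol or less counts as about the same. The calculation gives this rearrangement a barrier of 28.5 kcal/mol in the gas phase. For acetonitrile, the conductor-like model raises the barrier by 1.0 kcal/mol; SMD raises it by 0.7 kcal/mol. For toluene, the conductor-like model raises the barrier by 0.5 kcal/mol; SMD leaves it unchanged to the tenth of a kcal/mol: both count as about the same as in the gas phase. Acetonitrile and toluene leave the barrier about where the other does, 0.5 kcal/mol apart, both in the conductor-like model. Charges are IAO charges. The labelled atoms are the methylene carbons C1, C3 and C7, the carbons C5 and C6, and the nitrogen N4; at them C1-C3 forms, N4-C7 breaks, C5-N4 and C7-C6 rise to double bonds, and C1-C5 and C6-C3 drop to single bonds. Signs aside, the labelled atoms bear about as much charge at the transition state as at the reactant end of the path. In every 100 steps computed alike whose labelled atoms bear about as much charge, signs aside, at the transition state, acetonitrile in the conductor-like model lowers the barrier in 48, raises it in 17 and leaves it about the same in 35: this step belongs to the 17 with the higher barrier; in SMD acetonitrile raises this step's barrier.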